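What does this step do to its molecule, and what margin do I keep when I carry its barrier over to a further step of its class?

Let us read the drawing together: `NC(=O)[N:6](O)[O:1][CH3:8]>>NC(=O)[N+:6](O)([O-:1])[CH3:8]`. The steps of one class all share one pattern of changing bonds between the same elements; in this step a carbon-nitrogen bond forms and a carbon-oxygen bond breaks; the members are steps that start from one molecule, taken from two public data sets and computed anew. In the steps of one class the same bonds change and the same ones share an atom; the members have at most 10 non-hydrogen atoms.

Start at N6 in the reactant. This nitrogen is neutral and carries three groups, each on a single bond: a hydroxyl group, a carbamoyl group and a methoxy group, which is attached through O1. The carbonyl carbon of the carbamoyl group stands directly on N6 and also bears an amino group, whose nitrogen is two bonds away from N6. The hydroxyl oxygen bears one hydrogen. O1 stands between N6 and the methyl carbon C8, and C8 bears three hydrogens and is bonded to nothing else. The reactant shows no formal charge on any atom.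

The reacting atoms are C8, O1 and N6, drawn as a chain with O1 in the middle. C8-O1 breaks, and C8-N6 forms in the same step, which places the methyl group on the neighbouring nitrogen. At the saddle point, these three atoms form a ring of three atoms. In the product, N6 bears four groups, the methyl group now among them, and has a formal positive charge; O1 is bonded to N6 alone and has a formal negative charge.

In this class one molecule passes through the saddle point; its barriers here are measured from the minimum at the reactant end of the path, at B3LYP-D3(BJ)/def2-SVP, on that level's own geometries and harmonic frequencies, the gas ideal at 1 atm, 298.15 K. The Gibbs free energy of activation is the electronic barrier plus the changes in zero-point energy and thermal enthalpy, plus the entropy term, which is minus the temperature times the change in entropy. A correction of -1.8 kcal/mol leads from this step's barrier of 70.9 kcal/mol in electronic energy to 69.1 kcal/mol in free energy. Four in five of 111 counted steps of the class show a correction from -2.4 kcal/mol to -0.5 kcal/mol, median -1.6 kcal/mol; this step's correction lies inside that range. With 1.6 kcal/mol taken off, the electronic barrier met the barrier in free energy within 1.1 kcal/mol in at least four of five counted steps; the same serves for a further step of the class. The rule's answer for this step is 69.3 kcal/mol, the calculated barrier 69.1 kcal/mol; they part by 0.2 kcal/mol: inside the margin.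

How often such an estimate holds was counted on some computed cases of the class; for further cases it may hold less often.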